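`C[CH:8]=[CH2:3].N/[CH:7]=[N:9]/[H]`

Notes to self on the double hydrogen transfer from the amidine to propene.

Bonds that change hands: C3-H7 forms and C8-H9 forms on the alkene side, H7-C7 breaks and H9-N9 breaks on the donor side. The whole thing with labels is `C[CH:8]=[CH2:3].N/[CH:7]=[N:9]/[H]>>C[CH2:8][CH3:3].N[C:7]#[N:9]`.

Reading the reactants. The alkene is `C[CH:8]=[CH2:3]`: C8 carries the methyl group, C3 is the methylene end. The donor is `N/[CH:7]=[N:9]/[H]`: C7 carries H7 and the amino group, and N9, its doubly bonded neighbour, carries H9. The two hydrogens that leave sit on neighbouring atoms, and the two carbons that take them up are neighbours as well. Counting round H7, C3, C8, H9, N9, C7 gives a ring of six reacting atoms at the transition state. The products are `C[CH2:8][CH3:3]` and `[N:9]#[C:7]N`. In the drawings C8-C3 drops to a single bond, and the C7 to N9 link goes from double to triple.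

Questions for the walk along the path. Do the two new bonds to carbon change together or one after the other? What about the two bonds that break? Where on the path does the transition state lie? How high is the barrier?

Conventions, once: the bond orders are of Wiberg's kind, in the IAO basis, and what follows is electronic energy at B3LYP-D3(BJ)/def2-SVP in the gas phase wherever nothing else is named, with each barrier counted from the complex of the two partners.

Start near the reactant end and look at where H7 and H9 stand between their old and new partners. The calculation finds that at 25% of the stretch of the path in which the bonds change the electronic energy at B3LYP-D3(BJ)/def2-SVP in the gas phase is 22.6 kcal/mol above the complex of the two partners, with C3-H7 at 1.69 Å (bond order 0.12), C8-H9 at 1.72 Å (0.09), H7-C7 at 1.11 Å (0.80), H9-N9 at 1.04 Å (0.82).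

Next thing to look for is the top of the profile. According to the calculation, the transition state lies at 47% of the stretch of the path in which the bonds change. Same four bonds, same check of lengths and bond orders there: at 47% of the stretch of the path in which the bonds change the electronic energy at B3LYP-D3(BJ)/def2-SVP in the gas phase is 39.8 kcal/mol above the complex of the two partners, with C3-H7 at 1.36 Å (bond order 0.50), C8-H9 at 1.35 Å (0.44), H7-C7 at 1.38 Å (0.43), H9-N9 at 1.29 Å (0.47). Going by the bond changes, judged by how far the bond changes have come, the transition state is central. For H7 alone, which is handed from C7 to C3, the calculation says that at the transition state, H7-C7 and C3-H7 are about equally far along.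

Now the sequence question, pair by pair. For the two bonds being made, along the path C3-H7 and C8-H9 change together. For the two being broken, along the path H7-C7 and H9-N9 change together. On the overall form of the profile, the path has a single stage.

The height of the climb. The calculation gives a barrier in electronic energy above the complex of the two partners at B3LYP-D3(BJ)/def2-SVP in the gas phase that comes to 39.8 kcal/mol. Single points on the same geometries give a barrier in electronic energy above the complex of the two partners at ωB97M-V/def2-TZVP//B3LYP-D3(BJ)/def2-SVP in the gas phase that comes to 48.3 kcal/mol.

Finally the product end: check what remains between each hydrogen and the atom it left. The calculation finds that at 100% of the stretch of the path in which the bonds change the electronic energy at B3LYP-D3(BJ)/def2-SVP in the gas phase is 9.1 kcal/mol above the complex of the two partners, with C3-H7 at 1.10 Å (bond order 0.94), C8-H9 at 1.10 Å (0.88), H7-C7 at 2.04 Å (0.03), H9-N9 at 1.81 Å (0.06).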